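Student: What actually happens when these two molecules meet, and what does it cost?

Tutor: Here is the question to hold on to: when the new ring is taking shape, how far has each new bond got? Begin with the drawing, `CC[C:4]#[N+:3][N-:6]C.CC(=O)[N:8]=[C:2]=[S:9]>>CC[c:4]1[n:3][n:6](C)/[c:2](=[N:8]/C(C)=O)[s:9]1`. The step drawn here, read from left to right, is a 1,3-dipolar cycloaddition of a nitrile imine to an isothiocyanate. Partner A is `CC[C:4]#[N+:3][N-:6]C`, which bears N3, C4 and N6, and partner B is `CC(=O)[N:8]=[C:2]=[S:9]`, which bears C2, N8 and S9.

Two bonds form, C4-S9 and N6-C2, and they close a five-membered ring of C2, N6, N3, C4 and S9. C4 and N6 are the two ends of the three-atom chain of partner A, while C2 and S9 are neighbours in partner B. C4 carries the ethyl group and N6 a methyl group, and N8, bonded to C2, carries an acetyl group. In the product, S9-C2 drops to a single bond, and C4-N3 drops from a triple to a double bond.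

That leaves several questions. How far apart are the reacting atoms at the transition state? How far has each bond come? Which partner gives up electrons? What does bending each partner cost, and where does the step end?

The optimised saddle point has a single imaginary frequency of 144i cm-1 and 3.02 Å for C4-S9 and 2.14 Å for N6-C2 at the transition state. Which motion carries that imaginary mode? Of the stretching of the two forming bonds in the imaginary mode, N6-C2 makes up 94%. Now compare a C4-S9 distance of 1.77 Å at the product end of the path and an N6-C2 distance of 1.38 Å.

To judge how far each bond has come, note that charges are IAO charges and bond orders are Wiberg bond orders in the IAO basis, at B3LYP-D3(BJ)/def2-SVP. C4-S9 stands at 7% of its change in bond order at the transition state, and N6-C2 stands at 23% of its change in bond order. The two forming bonds have made 15% of their change in bond order on average, and this is an early transition state.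

Now the electrons. Partner A has given up 0.25 e of charge at the transition state, and partner B has taken up 0.25 e of charge at the transition state. On the atoms that meet, compare a charge of -0.31 e on N6 at the reactant end of the path with a charge of -0.21 e on N6 at the transition state. Likewise, set a charge of 0.02 e on S9 at the reactant end of the path beside a charge of -0.10 e on S9 at the transition state.

We can turn to energies next, and unless the sentence names something else, read every energy as electronic energy at ωB97M-V/def2-TZVP on geometries from B3LYP-D3(BJ)/def2-SVP in the gas phase and every barrier as measured from the complex of the two partners. How high is the climb? The calculation arrives at a 10.4 kcal/mol barrier at ωB97M-V/def2-TZVP//B3LYP-D3(BJ)/def2-SVP in the gas phase, in electronic energy, above the complex of the two partners.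

What does it take to bend each partner into shape? The electronic distortion energy of partner A at B3LYP-D3(BJ)/def2-SVP in the gas phase, 5.0 kcal/mol, is smaller than that of partner B, 12.5 kcal/mol. Once bent, the partners meet with an electronic interaction energy of -16.6 kcal/mol between the two distorted partners at the transition state at B3LYP-D3(BJ)/def2-SVP in the gas phase.

And where does the step end? The path closes with a reaction energy of -62.3 kcal/mol at ωB97M-V/def2-TZVP//B3LYP-D3(BJ)/def2-SVP in the gas phase, in electronic energy, between the minima at the two ends of the path.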